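Bonds to deal with in `CC(=O)[N-:2][N+:4](C)=[CH2:5].CC[C:9]#[CH:1]>>CC[C:9]1=[CH:1][N:2](C(C)=O)[N:4](C)[CH2:5]1`: C5-C9 forms, N2-C1 forms, C5-N4 drops to a single bond, and C9-C1 drops to a double bond. Nothing is lost outright in the drawing: every pair of atoms joined at the start is still joined at the end.

Now the partners, atom by atom. `[CH2:5]=[N+:4](C)[N-:2]C(C)=O` holds a three-atom unit: C5 is a methylene end, double-bonded to N4; N4 carries the methyl group and the formal plus charge; N2 carries the acetyl group and the formal minus charge. `[CH:1]#[C:9]CC` is a terminal alkyne: C1 is the end carbon with its hydrogen, and C9 is the inner carbon with the ethyl group.

The two ends of the three-atom unit are C5 and N2, so these are the atoms that take up the alkyne carbons. C5 bonds to C9 and N2 bonds to C1, which puts the ethyl-bearing carbon next to the methylene carbon. N4 bonds to neither alkyne carbon and stays between N2 and C5.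

Bookkeeping per atom. C5 starts with two hydrogens and a double bond to N4, and ends with two hydrogens, N4 and C9. C1 starts with its hydrogen and a triple bond to C9, and ends with that hydrogen, N2 and a double bond to C9. C9 keeps its ethyl group throughout. The acetyl, methyl and ethyl groups are spectators as drawn: no bond inside any of them changes.

The product `CC[C:9]1=[CH:1][N:2](C(C)=O)[N:4](C)[CH2:5]1` has a five-membered ring. Going round it: C9, C1, N2, N4, C5, back to C9. The formal charges are gone, and N2 and N4 are both neutral ring nitrogens. The one double bond in the ring is C9-C1.

Next question: how high is the barrier to closing this ring?

No structure was relaxed in a solvent: each number there rests on single points at the gas-phase geometries and is set against the gas phase; energies are electronic, at B3LYP-D3(BJ)/def2-SVP, the barrier counted from the complex of the two partners; 0.5 kcal/mol or less counts as about the same. The calculation finds a barrier of 11.5 kcal/mol in the gas phase for this step. Acetonitrile raises the barrier by 1.4 kcal/mol in the conductor-like model and raises it by 1.3 kcal/mol in SMD. Toluene raises the barrier by 0.8 kcal/mol in the conductor-like model and raises it by 0.8 kcal/mol in SMD. In the conductor-like model the barrier comes out 0.6 kcal/mol higher in acetonitrile than in toluene. By charge is meant the IAO charge. The labelled atoms are N2, N4 and C5 of the three-atom unit and C1 and C9 of the alkyne, and at them C5-C9 and N2-C1 form, C5-N4 drops to a single bond and C9-C1 drops to a double bond. At the transition state the labelled atoms bear 0.18 e less charge, signs aside, than at the reactant end of the path. Of every 100 steps computed alike whose labelled atoms bear over 0.10 e less charge, signs aside, at the transition state, acetonitrile in the conductor-like model lowers the barrier in 31, leaves it about the same in 36 and raises it in 33: this step is one of the 33 with the higher barrier; in SMD acetonitrile raises this step's barrier.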